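The case discussed is the addition of `[O-][N+]#CC1CC1` to `O=C/C=C/C(F)(F)F`, written with labels on the reacting atoms as `C1CC1[C:1]#[N+:3][O-:9].O=C/[CH:5]=[CH:8]/C(F)(F)F>>O=C[C@@H:5]1[O:9][N:3]=[C:1](C2CC2)[C@H:8]1C(F)(F)F`. The structures as drawn already fix a good deal. In the first partner the carbon C1 carries a cyclopropyl ring on one side and is triply bonded to N3 on the other. N3 bears a formal positive charge, and the terminal oxygen O9 bears the formal negative charge. In the second partner the double bond C8-C5 has the trans arrangement. C5 carries the aldehyde group, and C8 carries the trifluoromethyl group.

The product `O=C[C@@H:5]1[O:9][N:3]=[C:1](C2CC2)[C@H:8]1C(F)(F)F` holds a ring of five atoms made up of C1, N3, O9, C5 and C8. Two bonds form. C1-C8 is a new bond between the carbon next to the cyclopropyl ring and the carbon that carries the trifluoromethyl group. O9-C5 is a new bond between the terminal oxygen and the carbon that carries the aldehyde group. C1-N3 drops to a double bond, and C8-C5 drops to a single bond. The cyclopropyl ring, the aldehyde group and the trifluoromethyl group appear unchanged on both sides of the arrow. At the transition state the reacting atoms form a ring of five atoms, and the carbonyl group of the aldehyde is turned s-cis to the reacting double bond C8-C5.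

Three questions remain open once the drawing has been read. Where on the path does the transition state lie? How high is the barrier? Do the two new bonds change together or one after the other?

Two conventions are needed to follow the path: the level is B3LYP-D3(BJ)/def2-SVP in the gas phase and the energies are given in electronic energy, unless something else is named; a barrier is counted from the complex of the two partners. Further, bond orders are Wiberg bond orders in the IAO basis and charges are IAO charges.

The place to look on the reactant side of the path is the top of the energy profile, and there the two contacts that close the ring. In the calculation, at 35% of the stretch of the path in which the bonds change the electronic energy at B3LYP-D3(BJ)/def2-SVP in the gas phase is 10.9 kcal/mol above the complex of the two partners, with C1-C8 at 2.14 Å (bond order 0.32), O9-C5 at 2.31 Å (0.21). On the position of the saddle point, the transition state lies at 35% of the stretch of the path in which the bonds change. The climb comes out as a barrier of 10.9 kcal/mol in electronic energy above the complex of the two partners at B3LYP-D3(BJ)/def2-SVP in the gas phase. A single-point calculation on the same geometry gives a barrier of 13.9 kcal/mol in electronic energy above the complex of the two partners at ωB97M-V/def2-TZVP//B3LYP-D3(BJ)/def2-SVP in the gas phase.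

What a single point of the path shows is limited to where the atoms stand there and what the energy is. The sequence of the two bond changes is a property of the whole path. As for that sequence, along the path O9-C5 lags behind C1-C8. The shape of the path is settled separately: along the path the bonds change in one stage.

It remains to look at the product end, where the ring of five atoms is closed and both contacts have become bonds of the ring. What to read there is again the pair of lengths and bond orders, and the energy relative to the starting complex. The computed path ends as follows: at 100% of the stretch of the path in which the bonds change the electronic energy at B3LYP-D3(BJ)/def2-SVP in the gas phase is 25.8 kcal/mol below the complex of the two partners, with C1-C8 at 1.55 Å (bond order 0.94), O9-C5 at 1.55 Å (0.86).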